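`[cH:3]1[cH:9][n:8][n:6][cH:1][n:5]1.C[C:2](C)=[CH2:7]>>C[C:2]1(C)[C@H:9]2[CH:3]=[N:5][C@H:1]([N:6]=[N:8]2)[CH2:7]1`

`[cH:3]1[cH:9][n:8][n:6][cH:1][n:5]1.CC(=O)N(C)[C:2](C)=[CH2:7]>>CC(=O)N(C)[C@:2]1(C)[C@H:9]2[CH:3]=[N:5][C@H:1]([N:6]=[N:8]2)[CH2:7]1`

Each of the two reactions drawn here, read from left to right, is a Diels-Alder reaction of an azine with an alkene or allene.

One group separates the two structures: on C2 of the alkene, the methyl member bears a methyl group where the acetyl(methyl)amino member bears an acetyl(methyl)amino group, attached through its nitrogen. This group sits directly on a reacting atom. Apart from it, C2 is alike in both members: it carries a further methyl group and is double-bonded to C7, the methylene end. The azine is the same molecule in both, a six-membered ring of three nitrogen atoms and three carbon atoms. Its atoms run C3, C9, N8, N6, C1, N5 around the ring, which places C9 and C1 opposite each other. Two bonds form, C9-C2 and C1-C7, and no bond breaks as drawn. C2-C7 drops to a single bond. In the ring, N8-N6 rises to a double bond, C3-N5 rises to a double bond, and C3-C9, C9-N8, N6-C1 and C1-N5 each drop to a single bond. Each product is a bridged bicycle with C9 and C1 as bridgeheads. Three bridges link them: C3 and N5, N6 and N8, and C2 and C7. The changed group stays on C2.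

Each structure is optimised at B3LYP-D3(BJ)/def2-SVP, and the harmonic frequencies are computed on it at the same level; the zero of both barriers is the separated molecules; a gap is called only where it is larger than 1.0 kcal/mol; the level B3LYP-D3(BJ)/def2-SVP and the gas phase hold for every barrier here; to get the zero-point-corrected energy, the harmonic vibrations' zero-point energy is added to the electronic energy.

The methyl member's barrier stands at 16.8 kcal/mol and the acetyl(methyl)amino member's at 15.5 kcal/mol in electronic energy: the two lie 1.3 kcal/mol apart, and the acetyl(methyl)amino member has the lower barrier.

In the zero-point-corrected energy the barrier is 18.6 kcal/mol for the methyl member and 17.9 kcal/mol for the acetyl(methyl)amino member; with 0.7 kcal/mol between the two, the barriers are too close to call.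

Between electronic energy and the zero-point-corrected energy the two barriers move by +1.8 kcal/mol (the methyl member) and +2.4 kcal/mol (the acetyl(methyl)amino member); taken as the acetyl(methyl)amino member's barrier less the methyl member's, the gap is -1.3 kcal/mol in electronic energy and -0.7 kcal/mol in the zero-point-corrected energy, a move of 0.6 kcal/mol.

Over 406 counted pairs, made of 314 reactions of this class, by size, the median move is 1.7 kcal/mol for a barrier and 0.2 kcal/mol for a gap, and eight gaps of ten move by 0.4 kcal/mol or less; the order that is called in electronic energy, in 254 pairs, stands in the zero-point-corrected energy in 242, is turned round in none and is too close to call in 12; the count holds this pair too.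

Turning to a further pair of the class, what the gap is in electronic energy serves as the estimate in the zero-point-corrected energy, and 0.4 kcal/mol is what eight of ten keep within; the barriers themselves move at least twice as far: 1.7 kcal/mol in the median against 0.2 kcal/mol; the 0.4 kcal/mol comes from the spread of the gaps' moves and holds nothing of the error of the harmonic treatment.

Worked on this pair: a move of 0.6 kcal/mol, beyond the 0.4 kcal/mol that eight of ten keep; the acetyl(methyl)amino member has the lower barrier in electronic energy; in the zero-point-corrected energy the two are too close to call.

How often such an estimate holds was counted on some computed cases of the class; for further cases it may hold less often.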